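`c1ccc([N+:6](=[CH2:2])[O-:7])cc1.Fc1c(F)c(F)c([C:8]#[CH:5])c(F)c1F`

The ring in which the bonds change, at the saddle point, has five atoms: C2, N6, O7, C5 and C8. They come from two molecules, and the step as drawn is `c1ccc([N+:6](=[CH2:2])[O-:7])cc1.Fc1c(F)c(F)c([C:8]#[CH:5])c(F)c1F>>Fc1c(F)c(F)c([C:8]2=[CH:5][O:7][N:6](c3ccccc3)[CH2:2]2)c(F)c1F`.

What belongs to which partner? On the left, N6 carries the phenyl ring, the oxygen O7 with its negative charge, and the methylene end C2 through a double bond. N6 bears the positive charge. In the other molecule, C8 and C5 are joined by a triple bond; C8 carries the pentafluorophenyl ring, and C5 is the end that bears hydrogen.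

What must change? Two bonds form, C2-C8 and O7-C5. C2-N6 drops to a single bond. C8-C5, a triple bond on the left, stands as a double bond in the product, whose ring as drawn holds C8, C5, O7, N6 and C2. The phenyl ring stays on N6, and the fluorinated ring stays on C8.

As drawn, from left to right, this step is a 1,3-dipolar cycloaddition of a nitrone to an alkyne.

Where do the structures behind the energies come from? The saddle point and the minima on both sides were optimised at B3LYP-D3(BJ)/def2-SVP, and each other level here is a single point on those geometries. The setting, unless another is named: electronic energy, B3LYP-D3(BJ)/def2-SVP, the gas phase, with a barrier measured from the separated molecules.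

What does each of the other levels do to the barrier? The level that keeps the basis set comes first: going from B3LYP-D3(BJ)/def2-SVP to B3LYP/def2-SVP//B3LYP-D3(BJ)/def2-SVP, in electronic energy in the gas phase, raises the barrier, counted from the separated molecules, by 7.2 kcal/mol. Then the basis set changes while the name of the functional stays: going from B3LYP-D3(BJ)/def2-SVP to B3LYP-D3(BJ)/def2-TZVP//B3LYP-D3(BJ)/def2-SVP, in electronic energy in the gas phase, raises the barrier, counted from the separated molecules, by 4.6 kcal/mol. A different functional on a different basis set comes next: going from B3LYP-D3(BJ)/def2-SVP to M06-2X/6-311+G(d,p)//B3LYP-D3(BJ)/def2-SVP, in electronic energy in the gas phase, raises the barrier, counted from the separated molecules, by 4.3 kcal/mol. Two levels remain, and both share their basis set with the second level named here. For the first of them, going from B3LYP-D3(BJ)/def2-SVP to ωB97M-V/def2-TZVP//B3LYP-D3(BJ)/def2-SVP, in electronic energy in the gas phase, raises the barrier, counted from the separated molecules, by 5.0 kcal/mol. For the other, going from B3LYP-D3(BJ)/def2-SVP to ωB97X-D/def2-TZVP//B3LYP-D3(BJ)/def2-SVP, in electronic energy in the gas phase, raises the barrier, counted from the separated molecules, by 7.4 kcal/mol.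

How high, then, is the barrier itself at each of these levels? Taken in the same order, on the geometries optimised at B3LYP-D3(BJ)/def2-SVP, the saddle point's and those of the minima on both sides, the barrier in electronic energy above the separated molecules in the gas phase comes to 3.6 kcal/mol at B3LYP-D3(BJ)/def2-SVP, 10.8 kcal/mol at B3LYP/def2-SVP, 8.2 kcal/mol at B3LYP-D3(BJ)/def2-TZVP, 7.9 kcal/mol at M06-2X/6-311+G(d,p), 8.6 kcal/mol at ωB97M-V/def2-TZVP and 11.0 kcal/mol at ωB97X-D/def2-TZVP.

What lies between the two separate molecules and the product? The calculation starts from a reaction energy of -57.7 kcal/mol at B3LYP-D3(BJ)/def2-SVP in the gas phase, in electronic energy, between the separate, relaxed molecules of the two sides. In the same order of levels, the next entry is a reaction energy of -51.4 kcal/mol at B3LYP/def2-SVP//B3LYP-D3(BJ)/def2-SVP in the gas phase, in electronic energy, between the separate, relaxed molecules of the two sides. The change of basis set brings a reaction energy of -48.4 kcal/mol at B3LYP-D3(BJ)/def2-TZVP//B3LYP-D3(BJ)/def2-SVP in the gas phase, in electronic energy, between the separate, relaxed molecules of the two sides. The third of the other levels has a reaction energy of -54.8 kcal/mol at M06-2X/6-311+G(d,p)//B3LYP-D3(BJ)/def2-SVP in the gas phase, in electronic energy, between the separate, relaxed molecules of the two sides. The remaining pair comes to a reaction energy of -55.0 kcal/mol at ωB97M-V/def2-TZVP//B3LYP-D3(BJ)/def2-SVP in the gas phase, in electronic energy, between the separate, relaxed molecules of the two sides, and then a reaction energy of -53.4 kcal/mol at ωB97X-D/def2-TZVP//B3LYP-D3(BJ)/def2-SVP in the gas phase, in electronic energy, between the separate, relaxed molecules of the two sides.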